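Two bonds of the four-membered ring in `CC(C)(C)[C@H:7]1[CH2:5][CH2:9][C:2]1=O` have to break: C9-C5 and C7-C2. C9-C2 rises to a double bond in `C=C=O`, and C5-C7 rises to a double bond in `C=CC(C)(C)C`, the alkene that carries the tert-butyl group. The saddle point of this step and the minima on both sides were optimised at B3LYP-D3(BJ)/def2-SVP, and every other level here is a single point on those geometries.

What has to be known? How high is the barrier at the geometry's own level, what does each of the other levels give for the same structures, and how far does each stand from the geometry's own level? A barrier is always a barrier at some level, and that needs saying at the outset. Here, energies are given in electronic energy at B3LYP-D3(BJ)/def2-SVP in the gas phase, unless something else is named, and a barrier is counted from the reactant at its lowest located minimum.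

Start with the height of the barrier, level by level. In the calculation, the barrier in electronic energy above the reactant at its lowest located minimum in the gas phase, always with the saddle point and the minima on both sides as optimised at B3LYP-D3(BJ)/def2-SVP, comes to 53.7 kcal/mol at B3LYP-D3(BJ)/def2-SVP, 54.4 kcal/mol at B3LYP/def2-SVP, 53.3 kcal/mol at B3LYP-D3(BJ)/6-31G(d), 56.0 kcal/mol at M06-2X/def2-TZVP, 59.2 kcal/mol at ωB97X-D/6-311+G(d,p) and 59.2 kcal/mol at ωB97X-D/def2-TZVP.

And the energy between the two sides of the reaction? The computed reference is a reaction energy of 28.9 kcal/mol in electronic energy between the separate, relaxed molecules of the two sides at B3LYP-D3(BJ)/def2-SVP in the gas phase. The next pair of single points brings a reaction energy of 23.2 kcal/mol in electronic energy between the separate, relaxed molecules of the two sides at B3LYP/def2-SVP//B3LYP-D3(BJ)/def2-SVP in the gas phase and a reaction energy of 30.5 kcal/mol in electronic energy between the separate, relaxed molecules of the two sides at B3LYP-D3(BJ)/6-31G(d)//B3LYP-D3(BJ)/def2-SVP in the gas phase. Then the calculation has a reaction energy of 25.3 kcal/mol in electronic energy between the separate, relaxed molecules of the two sides at M06-2X/def2-TZVP//B3LYP-D3(BJ)/def2-SVP in the gas phase. The final pair is a reaction energy of 30.1 kcal/mol in electronic energy between the separate, relaxed molecules of the two sides at ωB97X-D/6-311+G(d,p)//B3LYP-D3(BJ)/def2-SVP in the gas phase and a reaction energy of 28.4 kcal/mol in electronic energy between the separate, relaxed molecules of the two sides at ωB97X-D/def2-TZVP//B3LYP-D3(BJ)/def2-SVP in the gas phase.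

How far does each level stand from the geometry's own level for the barrier? Take them in the same order, one functional after another. The basis set stays in the first comparison: set against B3LYP-D3(BJ)/def2-SVP, B3LYP/def2-SVP//B3LYP-D3(BJ)/def2-SVP moves the barrier, counted from the reactant at its lowest located minimum, by 0.7 kcal/mol, which counts as about the same, both in electronic energy in the gas phase. The basis set is what differs in the second: set against B3LYP-D3(BJ)/def2-SVP, B3LYP-D3(BJ)/6-31G(d)//B3LYP-D3(BJ)/def2-SVP moves the barrier, counted from the reactant at its lowest located minimum, by 0.4 kcal/mol, which counts as about the same, both in electronic energy in the gas phase. Functional and basis set both differ in the third: set against B3LYP-D3(BJ)/def2-SVP, M06-2X/def2-TZVP//B3LYP-D3(BJ)/def2-SVP raises the barrier, counted from the reactant at its lowest located minimum, by 2.3 kcal/mol, both in electronic energy in the gas phase. Both differ again in the fourth: set against B3LYP-D3(BJ)/def2-SVP, ωB97X-D/6-311+G(d,p)//B3LYP-D3(BJ)/def2-SVP raises the barrier, counted from the reactant at its lowest located minimum, by 5.5 kcal/mol, both in electronic energy in the gas phase. The fifth uses that functional with another basis set: set against B3LYP-D3(BJ)/def2-SVP, ωB97X-D/def2-TZVP//B3LYP-D3(BJ)/def2-SVP raises the barrier, counted from the reactant at its lowest located minimum, by 5.4 kcal/mol, both in electronic energy in the gas phase.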